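Trust only what is drawn: `CN(C)[C:6](=[S:7])[O:2][CH2:3]/[CH:4]=[CH:9]/c1cc(F)cc(F)c1>>CN(C)[C:6]([S:7][C@H:9](c1cc(F)cc(F)c1)[CH:4]=[CH2:3])=[O:2]`. On the left, C6 carries the dimethylamino group, a double bond to S7 and a single bond to O2. O2 sits on the methylene carbon C3, C3 sits on C4, and C4 is double-bonded to C9, which bears the difluorophenyl ring. On the right, S7 is bonded to C9 and C6 is double-bonded to O2, while C9 keeps the difluorophenyl ring and its link to C4, and C3 is a methylene end double-bonded to C4.

As drawn, from left to right, this step is a [3,3] rearrangement of an O-allylic thiono compound to the S-allylic thiolo compound, drawn as one step.

Read across the arrow: S7-C9 forms and O2-C3 breaks. C6-O2 rises to a double bond and S7-C6 drops to a single bond; C3-C4 rises to a double bond and C4-C9 drops to a single bond. In the calculation the reacting atoms form a ring of six atoms at the transition state, a chair. A drawing of the two ends is silent on the route between them, so each claim about that route has to be asked of the calculation, one bond at a time.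

For every number from here on, charges are IAO charges and bond orders are Wiberg bond orders in the IAO basis. What follows is electronic energy at B3LYP-D3(BJ)/def2-SVP in the gas phase, with each barrier counted from the minimum at the reactant end of the path, wherever nothing else is named.

How far is S7 from C9, and what order does O2-C3 have, at the opening of the stretch in which the bonds change? Once 1% of the stretch of the path in which the bonds change lies behind, the electronic energy at B3LYP-D3(BJ)/def2-SVP in the gas phase has come to 17.7 kcal/mol above the minimum at the reactant end of the path; S7-C9 measures 2.79 Å (bond order 0.05), O2-C3 measures 1.51 Å (0.84).

How high does the system stand when S7, C9, O2 and C3 reach the saddle point? The calculation finds a barrier of 27.0 kcal/mol at B3LYP-D3(BJ)/def2-SVP in the gas phase, in electronic energy, above the minimum at the reactant end of the path. Beside it stands a barrier of 33.1 kcal/mol at ωB97M-V/def2-TZVP//B3LYP-D3(BJ)/def2-SVP in the gas phase, in electronic energy, above the minimum at the reactant end of the path.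

Where, along the changes at S7-C9 and O2-C3, does that saddle point lie? 30% of the stretch of the path in which the bonds change lies before the transition state. And judged by the bond orders of S7-C9 and O2-C3, what is its position? Early or late is judged here by the bond orders: on average the two forming and breaking bonds have come 42% of their way at the transition state (early under 40%, late over 60%), which makes it central; the place on the way, in per cent of the stretch, is a second measure.

Do S7-C9 and O2-C3 change together, or one after the other? Along the path S7-C9 lags behind O2-C3. By what point has each of the two made half of its change? O2-C3 has made half of its change by 27% of the stretch of the path in which the bonds change, and S7-C9 has made half of its change by 49% of that stretch. The path runs in one stage.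

What remains of O2-C3, and what has S7-C9 become, at the final point of the stretch? Once 98% of the stretch of the path in which the bonds change lies behind, the electronic energy at B3LYP-D3(BJ)/def2-SVP in the gas phase has come to 9.2 kcal/mol above the minimum at the reactant end of the path; S7-C9 measures 1.99 Å (bond order 0.86), O2-C3 measures 2.64 Å (0.01). From the point at 98% of that stretch the energy has 15.0 kcal/mol yet to fall to the minimum at the product end of the path. Computed for the step as drawn is a reaction energy of -5.8 kcal/mol at B3LYP-D3(BJ)/def2-SVP in the gas phase, in electronic energy, between the minima at the two ends of the path.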